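`C[S:5]CC1CC1.N#C[CH2:1][Br:7]`

Two reacting centres can be read off the structures as drawn. The sulfur S5 of `C[S:5]CC1CC1` carries a methyl group and a cyclopropylmethyl group, and the methylene carbon C1 of `N#C[CH2:1][Br:7]` carries a cyano group and the bromine Br7. The cyclopropyl ring of `CSCC1CC1` has three carbon atoms as drawn. The whole step is written `C[S:5]CC1CC1.N#C[CH2:1][Br:7]>>C[S@@+:5](CC1CC1)[CH2:1]C#N.[Br-:7]`. The step drawn here, read from left to right, is a bimolecular alkylation of a sulfide by an alkyl halide to a sulfonium salt. The new bond S5-C1 forms and the bond C1-Br7 breaks. The right-hand side has S5 bonded to three carbon atoms with a formal positive charge, and bromine stands apart as an anion.

From these structures alone a forecaster would look first at the two reacting centres. The forecaster reasoned that sulfur would be soft and polarizable. It thought that the primary groups on S5 would offer the attack little resistance. The forecaster argued that the cyano group should accept electron density at the transition state and so lower the barrier relative to a plain alkyl bromide. It judged bromide a good leaving group, and it expected the polar continuum to stabilize the separating charges. For the far end of the step, the forecaster thought that a sulfonium ion from a neutral sulfide and a primary bromide would not be strongly stabilized. It reasoned that the cyano group next to the cationic sulfur would destabilize the product. It concluded that the products should lie slightly above the separated reactants.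

How high the saddle point stands now needs a convention, and what the word barrier refers to depends on it. Throughout what comes next, the level is ωB97M-V/def2-TZVP//B3LYP-D3(BJ)/ma-def2-SVP (with p functions on hydrogen) in a conductor-like polarizable continuum model of acetonitrile and the energies are given in electronic energy, unless something else is named; a barrier is counted from the separated molecules; the geometries were optimised in that medium too. The calculation gives a 17.9 kcal/mol barrier in electronic energy above the separated molecules at ωB97M-V/def2-TZVP//B3LYP-D3(BJ)/ma-def2-SVP (with p functions on hydrogen) in a conductor-like polarizable continuum model of acetonitrile. The blind forecast of 14.0 kcal/mol for the barrier in electronic energy above the separated molecules at ωB97M-V/def2-TZVP//B3LYP-D3(BJ)/ma-def2-SVP (with p functions on hydrogen) in a conductor-like polarizable continuum model of acetonitrile was 3.9 kcal/mol too low.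

The two partners also form a complex, and that minimum at the reactant end of the path is a second place to begin the count. The same saddle point then carries a 21.0 kcal/mol barrier in electronic energy above the complex of the two partners at ωB97M-V/def2-TZVP//B3LYP-D3(BJ)/ma-def2-SVP (with p functions on hydrogen) in a conductor-like polarizable continuum model of acetonitrile. The gap between the two zeros can also be stated for the method of the geometries. Counted from the complex of the two partners the barrier in electronic energy at B3LYP-D3(BJ)/ma-def2-SVP (with p functions on hydrogen) in a conductor-like polarizable continuum model of acetonitrile is 4.0 kcal/mol higher than counted from the separated molecules. One caution: in a basis of this size each partner borrows the other's basis functions once the two are close, which lowers the complex and the transition state by a few kcal/mol against the separated molecules (basis-set superposition).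

The other thing to vary here is the method, with every structure left in place. With the saddle point and the minima on both sides kept as optimised at B3LYP-D3(BJ)/ma-def2-SVP (with p functions on hydrogen), the barrier in electronic energy above the separated molecules in a conductor-like polarizable continuum model of acetonitrile comes to 8.7 kcal/mol at B3LYP-D3(BJ)/ma-def2-SVP (with p functions on hydrogen), 11.7 kcal/mol at PBE0-D3(BJ)/def2-TZVP, 18.2 kcal/mol at ωB97X-D/def2-TZVP and 17.9 kcal/mol at ωB97M-V/def2-TZVP.

The step ends at the sulfonium cation and the bromide ion. The step has a reaction energy in electronic energy between the separate, relaxed molecules of the two sides at ωB97M-V/def2-TZVP//B3LYP-D3(BJ)/ma-def2-SVP (with p functions on hydrogen) in a conductor-like polarizable continuum model of acetonitrile that comes to -5.0 kcal/mol. The blind forecast of 3.0 kcal/mol for the reaction energy in electronic energy between the separate, relaxed molecules of the two sides at ωB97M-V/def2-TZVP//B3LYP-D3(BJ)/ma-def2-SVP (with p functions on hydrogen) in a conductor-like polarizable continuum model of acetonitrile was 8.0 kcal/mol too high. The path has a reaction energy in electronic energy between the minima at the two ends of the path at ωB97M-V/def2-TZVP//B3LYP-D3(BJ)/ma-def2-SVP (with p functions on hydrogen) in a conductor-like polarizable continuum model of acetonitrile that comes to -9.1 kcal/mol. The same path has a reaction energy in electronic energy between the minima at the two ends of the path at B3LYP-D3(BJ)/ma-def2-SVP (with p functions on hydrogen) in a conductor-like polarizable continuum model of acetonitrile that comes to -9.6 kcal/mol.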